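In `[CH:2]#[N+:6][S-:5].C[C:1](C)=[CH:4]c1c(F)c(F)c(F)c(F)c1F>>C[C:1]1(C)[S:5][N:6]=[CH:2][C@@H:4]1c1c(F)c(F)c(F)c(F)c1F` two bonds have to be made, C2-C4 and S5-C1, and two multiple bonds have to give up one bond each, the triple bond C2-N6 and the double bond C4-C1. The step drawn here, read from left to right, is a 1,3-dipolar cycloaddition of a nitrile sulfide to an alkene. The nitrile sulfide `[CH:2]#[N+:6][S-:5]` is an unbranched chain of three heavy atoms. C2 carries a single hydrogen and is triply bonded to N6; N6 carries the formal positive charge; S5, singly bonded to N6, carries the formal negative charge. C2 and S5 are the two ends of this chain, and both of them react. The alkene `C[C:1](C)=[CH:4]c1c(F)c(F)c(F)c(F)c1F` has its double bond between C1 and C4. C1 carries two methyl groups and no hydrogen. C4 carries one hydrogen and a pentafluorophenyl ring, a six-membered carbon ring with fluorine on each of the five positions open to it. The two partners are paired in one sense: the carbon end of the chain meets the alkene carbon with the pentafluorophenyl ring, and the sulfur end meets the alkene carbon with the two methyl groups. The product `C[C:1]1(C)[S:5][N:6]=[CH:2][C@@H:4]1c1c(F)c(F)c(F)c(F)c1F` contains a new five-membered ring made up of C1, S5, N6, C2 and C4, and it carries no formal charges. In this ring C4-C1 drops to a single bond and C2-N6 is a double bond. C1 now bears sulfur beside its two methyl groups, and C4 is drawn as a stereocentre bearing hydrogen, the pentafluorophenyl ring, C1 and C2. On geometries from B3LYP-D3(BJ)/def2-SVP throughout: electronic energies in the gas phase, with barriers from the separated molecules. This step's barrier is 6.0 kcal/mol at B3LYP-D3(BJ)/def2-SVP and 11.6 kcal/mol at ωB97M-V/def2-TZVP: it moves by +5.6 kcal/mol. Its class, 453 steps computed alike, has a median of +5.1 kcal/mol for that change, with eight of ten from +4.1 kcal/mol to +6.2 kcal/mol: this step lies inside that span. In eight of ten or more of these steps the class's median, added to the barrier at B3LYP-D3(BJ)/def2-SVP, gave the barrier at ωB97M-V/def2-TZVP to within 1.1 kcal/mol: on a next step of the class computed alike allow for that much. For this step too the sum came within the allowance: 11.1 kcal/mol, 0.5 kcal/mol from its barrier at ωB97M-V/def2-TZVP.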